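What can be read off the drawing before any calculation is trusted? The reaction is `C[C@H:9]([CH:1]=[CH2:6])[CH2:7][C:5](C(F)(F)F)=[CH2:8]>>C/[CH:9]=[CH:1]\[CH2:6][CH2:8][C:5](C(F)(F)F)=[CH2:7]`. C9 carries a methyl group and stands between C1 and C7. C1 is doubly bonded to the methylene end C6. C7 is a methylene link to C5. C5 carries the trifluoromethyl group and a double bond to the methylene end C8.

What must change? C6-C8 forms and C9-C7 breaks. C1-C9 rises to a double bond and C7-C5 rises to a double bond. C6-C1 drops to a single bond and C5-C8 drops to a single bond. All four paths make and break the same bonds, and in each the reacting atoms form a ring of six atoms.

What then tells the paths apart? Two names do: the shape of that ring at the transition state, chair or boat, and the E or Z geometry of the new alkene between C9 and C1. The chair E-alkene path and the boat E-alkene path lead to `C=C(CC/C=C/C)C(F)(F)F`. The chair Z-alkene path and the boat Z-alkene path lead to `C=C(CC/C=C\C)C(F)(F)F`.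

What would one guess from these structures alone? The forecaster judged that the trifluoromethyl group on C5 would move all four barriers alike. The forecaster reasoned that the separation would come from ring shape and from the methyl group on C9. The forecaster argued that a boat would force eclipsing and a contact between C1 and C5. The forecaster expected that both chair paths would lie below both boat paths. The forecaster reasoned that each E-alkene path would lie below the Z-alkene path of the same shape.

The setting, unless another is named: electronic energy, ωB97M-V/def2-TZVP//B3LYP-D3(BJ)/def2-SVP, the gas phase, with a barrier measured from the reactant at its lowest located minimum. The blind forecast that the barriers would rise in the order the chair E-alkene path, the chair Z-alkene path, the boat E-alkene path and the boat Z-alkene path holds: in rising order of the barrier in electronic energy above the reactant at its lowest located minimum at ωB97M-V/def2-TZVP//B3LYP-D3(BJ)/def2-SVP in the gas phase: the chair E-alkene path, 34.6 kcal/mol; the chair Z-alkene path, 36.6 kcal/mol; the boat E-alkene path, 43.9 kcal/mol; the boat Z-alkene path, 45.3 kcal/mol.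

How wide is the gap between the two chair paths? The barrier in electronic energy above the reactant at its lowest located minimum at ωB97M-V/def2-TZVP//B3LYP-D3(BJ)/def2-SVP in the gas phase of the chair Z-alkene path lies 2.0 kcal/mol above that of the chair E-alkene path. The chair E-alkene path is favoured over the chair Z-alkene path, of the paths computed. And with the alkene kept E and the ring shape changed? The barrier in electronic energy above the reactant at its lowest located minimum at ωB97M-V/def2-TZVP//B3LYP-D3(BJ)/def2-SVP in the gas phase of the chair E-alkene path lies 9.3 kcal/mol below that of the boat E-alkene path. Across all four the calculation has a range of 10.7 kcal/mol between the lowest and the highest value of the barrier in electronic energy above the reactant at its lowest located minimum at ωB97M-V/def2-TZVP//B3LYP-D3(BJ)/def2-SVP in the gas phase in the series.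

What of the energy at the far end of each path? In rising order of the reaction energy in electronic energy between the reactant and the product, each at its lowest located minimum at ωB97M-V/def2-TZVP//B3LYP-D3(BJ)/def2-SVP in the gas phase: the boat E-alkene path, -1.4 kcal/mol, and the chair E-alkene path, -1.4 kcal/mol, and the boat Z-alkene path, -0.9 kcal/mol, and the chair Z-alkene path, -0.9 kcal/mol, about the same.

How much hangs on the method? The geometry's own level brings a barrier on the chair E-alkene path of 28.8 kcal/mol in electronic energy above the reactant at its lowest located minimum at B3LYP-D3(BJ)/def2-SVP in the gas phase. Beside it stands a barrier on the boat E-alkene path of 36.8 kcal/mol in electronic energy above the reactant at its lowest located minimum at B3LYP-D3(BJ)/def2-SVP in the gas phase.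

Now the transition states themselves: how far have the changing bonds come? Bond orders are Wiberg bond orders in the IAO basis and charges are IAO charges, at B3LYP-D3(BJ)/def2-SVP. The transition state is central in all four paths. For the forming bond, in rising order of the share of its change in bond order that C6-C8 has made at the transition state: the boat Z-alkene path, 41%, and the boat E-alkene path, 42%, about the same; the chair Z-alkene path, 49%, and the chair E-alkene path, 50%, about the same. The breaking bond needs its own count: in rising order of the share of its change in bond order that C9-C7 has made at the transition state: the chair E-alkene path, 49%, and the chair Z-alkene path, 49%, about the same; the boat E-alkene path, 57%, and the boat Z-alkene path, 58%, about the same.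

What of the charges? The calculation has C7 with a charge of -0.25 e at the transition state of the chair E-alkene path, C7 with a charge of -0.26 e at the transition state of the chair Z-alkene path and C7 with a charge of -0.27 e at the transition state of the boat E-alkene path.

Does the barrier go along with the share of change in the forming bond?

Among the four paths, in every pair that differs in both, the lower barrier in electronic energy above the reactant at its lowest located minimum at ωB97M-V/def2-TZVP//B3LYP-D3(BJ)/def2-SVP in the gas phase goes with the larger share of its change in bond order that C6-C8 has made at the transition state; in two further pairs the barrier differs though that share does not.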